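Take the reactant end of the path and take nothing on trust. Two molecules stand there, and every claim about them has to be checked against the drawing. The reaction as drawn is `COc1ccc([C:6]#[CH:5])cc1.C[S:2][OH:4]>>COc1ccc(/[CH:6]=[CH:5]/[S@:2](C)=[O:4])cc1`. As drawn, from left to right, this step is a syn addition of a sulfenic acid to an alkyne over five centres, giving the vinyl sulfoxide.

One partner is `[CH:5]#[C:6]c1ccc(OC)cc1`: a benzene ring with a methoxy group on one carbon and, on the carbon opposite, the alkyne, with C6 bonded to the ring and C5 at the terminal position, carrying its own hydrogen. The other partner is `C[S:2][OH:4]`: S2 bears a methyl group and O4, and O4 bears H4.

What must change can be read off the two sides. C6-H4 forms. C5-S2 forms. O4-H4 breaks. Between C5 and C6 the drawing goes from a triple to a double bond, and between S2 and O4 from a single to a double bond. So H4 leaves O4 for C6, and S2 takes up C5.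

That much is drawing; the rest needs numbers, and numbers need terms. Unless something else is named, an energy here is an electronic energy at B3LYP-D3(BJ)/def2-SVP in the gas phase, and a barrier is counted from the complex of the two partners. By bond order is meant the Wiberg bond order in the IAO basis.

Start with H4 and with S2. How far does H4 stand from C6, and S2 from C5, at the opening of the stretch? In the calculation, 2% of the way along the stretch of the path in which the bonds change the electronic energy at B3LYP-D3(BJ)/def2-SVP in the gas phase lies 10.4 kcal/mol above the complex of the two partners; C6-H4 measures 1.96 Å (bond order 0.06), C5-S2 measures 2.83 Å (0.07), O4-H4 measures 0.99 Å (0.80).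

Where, then, does the summit of the path lie? The transition state lies at 49% of the stretch of the path in which the bonds change. How high is it? Computed, that saddle point carries a barrier of 19.6 kcal/mol in electronic energy above the complex of the two partners at B3LYP-D3(BJ)/def2-SVP in the gas phase. Right beside it stands a barrier of 21.5 kcal/mol in electronic energy above the complex of the two partners at ωB97M-V/def2-TZVP//B3LYP-D3(BJ)/def2-SVP in the gas phase. Early or late, and by what measure? Early or late is judged here by the bond orders: on average the three forming and breaking bonds have come 39% of their way at the transition state (early under 40%, late over 60%), which makes it early; the place on the way, in per cent of the stretch, is a second measure. Along the path the bonds change in one stage.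

A sceptic asks next about H4, one atom with two bonds in play. Do O4-H4 and C6-H4 change together, or one after the other? Along the path O4-H4 and C6-H4 change together. And at the transition state, how do O4-H4 and C6-H4 stand against each other? At the transition state, O4-H4 and C6-H4 are about equally far along. What of C5-S2, the bond to sulfur? C5-S2 reaches half of its change at 50% of the stretch of the path in which the bonds change.

What do C6-H4, C5-S2 and O4-H4 measure at the middle of the stretch? The calculation has it that 50% of the way along the stretch of the path in which the bonds change the electronic energy at B3LYP-D3(BJ)/def2-SVP in the gas phase lies 19.6 kcal/mol above the complex of the two partners; C6-H4 measures 1.44 Å (bond order 0.38), C5-S2 measures 2.33 Å (0.44), O4-H4 measures 1.18 Å (0.50). Note that at 50% of that stretch the path is not yet at its end: the energy there lies 35.8 kcal/mol above the minimum at the product end of the path. For the whole step the calculation gives a -16.2 kcal/mol reaction energy in electronic energy between the minima at the two ends of the path at B3LYP-D3(BJ)/def2-SVP in the gas phase. Oxidised sulfur needs a larger basis than def2-SVP. This step's reaction energy is better taken from ωB97M-V/def2-TZVP, which on the same geometries gives -24.4 kcal/mol.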